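How far along its path does the saddle point of this ring-opening step lie, how does that position go with the reaction energy, and does the step go with its class?

At the reactant end of the path, before any bond has started to change, the molecule is the left side of `COc1ccc([C:8]2=[CH:4][O:5][C:9]2(C)C)cc1>>COc1ccc([C:8]([CH:4]=[O:5])=[C:9](C)C)cc1`. As drawn, from left to right, this step is a four-electron ring opening of a 2H-oxete.

The reactant `COc1ccc([C:8]2=[CH:4][O:5][C:9]2(C)C)cc1` holds one four-membered ring and one benzene ring. The small ring is built from three carbons and one oxygen. Going round it, C8 is double-bonded to C4, C4 is singly bonded to O5, O5 is singly bonded to C9, and C9 is singly bonded to C8.

Next come the groups on these atoms. C4 carries one hydrogen. O5 carries no group at all: its two bonds are both ring bonds. C9 carries two methyl groups and no hydrogen. C8 carries the benzene ring, and that ring bears a methoxy group para to C8. The methoxy group and the benzene ring are drawn alike on both sides of the reaction.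

The product `COc1ccc(C(C=O)=C(C)C)cc1` has no four-membered ring, and the benzene ring is the only ring left. Reactant and product are isomers.

Reading the two structures against each other gives the account of the step. O5-C9 breaks, and it is the one bond that breaks as drawn. No pair of atoms that was unconnected in the reactant is joined in the product. In the same step, O5-C4 rises to a double bond, C8-C9 rises to a double bond, and C4-C8 drops to a single bond. The four atoms of the former ring now form an open chain that runs from O5 through C4 and C8 to C9. They hold one double bond in the reactant and two in the product.

At one end of this chain, C4 and O5 make up an aldehyde group, with the hydrogen still on C4. C8 in the middle bears that aldehyde group and the benzene ring with its methoxy group. At the other end, C9 keeps both methyl groups and is double-bonded to C8.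

Energies are electronic, at B3LYP-D3(BJ)/def2-SVP in the gas phase, counted from the minimum at the reactant end of the path; how far a bond has come means the share made of its change in Wiberg bond order between the path's two ends. This step's barrier is 24.8 kcal/mol and its reaction energy -19.7 kcal/mol. The saddle point in numbers: O5-C9 2.08 Å (bond order 0.42). The 237 steps of its class, computed alike, have a median of 49% for how far the breaking bond has come at the saddle point, and eight of ten lie between 45% and 58%; here it is 57%: this step lies at the upper edge of that span, within a point of its end. Of these steps the half with a reaction energy of -27.4 kcal/mol or under has its saddle points at a median of 48%, the other half at 51%: 3 points apart, the more downhill half the less far along, but step by step the tie is weak (a correlation of +0.34 between reaction energy and progress; under +0.50): in this class the two halves do not part clearly; this step is of the less downhill half. Three classes, computed alike and ordered by their median reaction energies, each with that median and, behind it, the median of how far the bonds have come at its saddle points: 88 steps of the kind an allylboration of an aldehyde: -35.9 kcal/mol, 38%; this step's own class, 237 steps: -27.4 kcal/mol, 49%; 328 steps of the kind a loss of carbon monoxide from a furan-2,3-dione to an alpha-oxoketene: +19.0 kcal/mol, 68%. On a next step of this step's class allow for 9 points to either side of the class's median: eight of ten or more of its steps lie within that.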